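Notes to self on the loss of dihydrogen from `[NH2:8][NH:6][CH:1](N)O`. The forecaster's first thought on seeing the structures was that the two hydrogens should leave in one go and pair up with each other. What can be read straight off the drawing: H1 sits on C1, the carbon that also bears the amino group, the hydroxyl group and N6. H8 sits on N8, the end nitrogen of the hydrazine unit. C1-H1 breaks, N8-H8 breaks, and H8-H1 forms. The labelled reaction is `N[CH:1](O)[NH:6][NH2:8]>>[H]/[N:8]=[NH+:6]\[C-:1](N)O.[H][H]`. In the drawn product C1 carries a formal negative charge, N6 a formal positive charge, and N6 and N8 share a double bond.

Now the forecaster's reasoning, kept short. The forecaster reasoned that the two hydrogens sit on atoms separated by N6, so the cyclic arrangement at the saddle point should be an awkward one. It reasoned that the freed electrons could not simply flow into a new pi bond between the two atoms that give up hydrogen. The forecaster pictured them ending up as a lone pair on C1 and as a pi bond on the other side of N6. To the forecaster, a charge-separated product of this kind should cost a great deal of energy without a surrounding medium. The forecaster thought that the amino and hydroxyl groups on C1 would do little for a carbanion, since both were expected to push electron density toward it. From two strong bonds to break and a costly product, the forecaster concluded that the barrier should be very high and that the transition state should come late. It expected C1-H1 to be stretched well past its normal length there, and it expected H8-H1 to be already near the length of free dihydrogen.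

On to the calculated geometry, bond by bond. The starting structure has C1-H1 measuring 1.12 Å at the reactant end of the path and N8-H8 measuring 1.03 Å. The new bond is the one I check at the saddle point to begin with, and the optimised structure has H8-H1 measuring 0.93 Å at the transition state. The forecast of 0.98 Å for H8-H1 is 0.05 Å longer than the calculated value and counts as a hit. For reference, the released molecule ends with H8-H1 measuring 0.77 Å at the product end of the path. Next the bond from carbon to hydrogen: the saddle point shows C1-H1 measuring 1.82 Å at the transition state. For this stretch, the forecast of 1.55 Å for C1-H1 is 0.27 Å shorter than the calculated value. The third bond of the set comes out with N8-H8 measuring 1.52 Å.

How far along is each bond in terms of bond order? A convention note for later reading: the bond orders are of Wiberg's kind, in the IAO basis and the charges are IAO charges, at B3LYP-D3(BJ)/def2-SVP. In the calculation, C1-H1 has covered 73% of the way to its product bond order at the transition state, and H8-H1 has covered 62% of the way to its product bond order. For the bond from nitrogen to hydrogen, N8-H8 has covered 63% of the way to its product bond order. Averaged over the set, the three forming and breaking bonds have made 66% of their change in bond order on average. As to where the saddle point lies, the blind forecast that the transition state would be late holds: the saddle point is late. One more fact about the profile: the path runs in one stage.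

Charges on the two hydrogens are worth keeping for my own reference. The reactant has H1 with a charge of 0.07 e at the reactant end of the path and H8 with a charge of 0.20 e. The saddle point has H1 with a charge of -0.13 e at the transition state and H8 with a charge of 0.04 e.

Finally the energies, with the convention stated once: unless something else is named, an energy here is an electronic energy at ωB97M-V/def2-TZVP on geometries from B3LYP-D3(BJ)/def2-SVP in the gas phase, and a barrier is counted from the minimum at the reactant end of the path. The two ends of the path are separated by a reaction energy of 52.5 kcal/mol in electronic energy between the minima at the two ends of the path at ωB97M-V/def2-TZVP//B3LYP-D3(BJ)/def2-SVP in the gas phase. The climb to the saddle point comes out as a 67.6 kcal/mol barrier in electronic energy above the minimum at the reactant end of the path at ωB97M-V/def2-TZVP//B3LYP-D3(BJ)/def2-SVP in the gas phase. Set against that number, the blind forecast of 92.0 kcal/mol for the barrier in electronic energy above the minimum at the reactant end of the path at ωB97M-V/def2-TZVP//B3LYP-D3(BJ)/def2-SVP in the gas phase lies 24.4 kcal/mol over the calculated value.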